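Start with what the drawing tells you, before any number comes in. The first molecule is `C[C:2]#[N+:3][CH2-:9]`. Read it from the left: a methyl group sits on C2, C2 is joined to N3 by a triple bond, and N3 is joined to C9, a methylene end. N3 carries a formal positive charge and C9 a formal negative one, so the molecule as a whole is neutral and has two different carbon ends, C2 and C9.

The second molecule is `O=C1OC[CH:6]=[CH:5]1`. What do you see there? A five-membered ring that holds an ester group. Walk round it: the carbonyl carbon, the ring oxygen, a methylene, then C6 and C5, which share the ring's double bond. C5 stands right beside the carbonyl carbon. C6 stands beside the ring methylene. The two ends of this double bond have different neighbours, and that gives you a fork.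

Which bonds have to form? Two new carbon-carbon bonds, one from C2 and one from C9, each to a carbon of the double bond. There are two ways of pairing them. Path 2 is `C[C:2]#[N+:3][CH2-:9].O=C1OC[CH:6]=[CH:5]1>>C[C:2]1=[N:3][CH2:9][C@@H:5]2C(=O)OC[C@H:6]12`: C2-C6 forms and C9-C5 forms, and the carbon next to the carbonyl group ends up bonded to the methylene end. Path 1 is `C[C:2]#[N+:3][CH2-:9].O=C1OC[CH:6]=[CH:5]1>>C[C:2]1=[N:3][CH2:9][C@@H:6]2COC(=O)[C@H:5]12`: C2-C5 forms and C9-C6 forms, and the carbon next to the carbonyl group ends up bonded to the carbon that bears the methyl group. On both paths C6-C5 drops to a single bond and C2-N3 drops to a double bond. Both products keep the ester ring and gain a second ring that holds C2, N3 and C9.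

Which pairing would you back from the structures alone? The forecaster reasoned that C9 would carry the negative charge mainly and act as the nucleophilic end. It thought that C2 would be the electrophilic end. The forecaster argued that the carbonyl group would pull electron density out of the double bond and leave C6 as the electron-poor site. It expected C5 to be the site best able to take on negative charge. Bonding C9 to C6 and C2 to C5 should then let the developing charge spread into the carbonyl group. Path 2 would reverse that sense and should leave the charge on C6 without that help. The forecaster expected that path 1 would have the lower barrier of the two.

Unless something else is named, an energy here is an electronic energy at ωB97M-V/def2-TZVP on geometries from B3LYP-D3(BJ)/def2-SVP in the gas phase and a barrier is counted from the separated molecules. The blind forecast that path 1 would have the lower barrier does not hold: the barrier in electronic energy above the separated molecules at ωB97M-V/def2-TZVP//B3LYP-D3(BJ)/def2-SVP in the gas phase on path 2, 1.0 kcal/mol, and that on path 1, 0.7 kcal/mol, are about the same.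

Now the saddle points themselves. The bond orders are of Wiberg's kind, in the IAO basis and the charges are IAO charges, at B3LYP-D3(BJ)/def2-SVP. How far along is each path there? The transition state is early in both paths. Take the new bonds one pair at a time. C2-C6 has made 27% of its change in bond order at the transition state of path 2, and C9-C5 has made 18% of its change in bond order. Now swap the pairing. C2-C5 has made 18% of its change in bond order at the transition state of path 1, and C9-C6 has made 25% of its change in bond order.

Where does that leave the two barriers? Set them side by side: in the calculation, the barrier in electronic energy above the separated molecules at ωB97M-V/def2-TZVP//B3LYP-D3(BJ)/def2-SVP in the gas phase of path 1 and that of path 2 lie 0.3 kcal/mol apart, which counts as about the same. Path 1 and path 2 lie too close to name a winner.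

What tells the two transition states apart? Look at the charges, atom by atom, starting with the two ends of the first molecule. Take the end that bears the methyl group: the charge on C2 at the transition state of path 2, 0.05 e, is more negative than that at the transition state of path 1, 0.11 e. The methylene end comes next: the charge on C9 at the transition state of path 2, -0.23 e, is more positive than that at the transition state of path 1, -0.29 e. You can read the carbons of the double bond the same way. Here the calculation has C5 with a charge of -0.26 e at the transition state of path 2 beside C6 with a charge of -0.14 e. For the other pairing those two atoms show C5 with a charge of -0.24 e at the transition state of path 1 and C6 with a charge of -0.16 e.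

And the products? The two sides of each reaction can be compared as well. The reaction energy in electronic energy between the separate, relaxed molecules of the two sides at ωB97M-V/def2-TZVP//B3LYP-D3(BJ)/def2-SVP in the gas phase on path 2, -76.2 kcal/mol, and that on path 1, -76.3 kcal/mol, are about the same.

One question remains: what do the barriers look like at the level that gave the geometries? The barrier in electronic energy above the separated molecules at B3LYP-D3(BJ)/def2-SVP in the gas phase on path 2, -2.2 kcal/mol, and that on path 1, -2.9 kcal/mol, are about the same.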